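I start with what is drawn. The diene is `Cl[C:3]([CH:8]=[CH2:4])=[CH2:5]`. Its inner carbon C3 bears a chlorine atom. C3 is bonded to C8. C4 and C5 are the two methylene ends. The other molecule is `C/[CH:9]=[CH:2]/C#N`. C2 bears the cyano group. C9 bears a methyl group. The two groups stand trans across the double bond between them.

Now the product, `C[C@H:9]1[CH2:5][C:3](Cl)=[CH:8][CH2:4][C@@H:2]1C#N`. It is a ring of six carbon atoms, so two new bonds are needed. C4-C2 forms. C5-C9 forms. That places the cyano-bearing carbon next to C4 and the methyl-bearing carbon next to C5. What happens to the old double bonds? C4-C8 drops to a single bond. C3-C5 drops to a single bond. C2-C9 drops to a single bond. C8-C3 rises to a double bond, and the chlorine atom stays on C3.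

At the saddle point the reacting atoms form a ring of six atoms, and the approach is endo. I commit to that picture and move on to energies. They need a convention, and here it is: what follows is electronic energy at B3LYP-D3(BJ)/def2-SVP in the gas phase wherever nothing else is named, with each barrier counted from the separated molecules. The saddle point and the minima on both sides were optimised at that level. Every other level is a single point on those structures.

What is open? How does the barrier differ when I go from the geometry's own level to each of the other four? Which way does each shift go, and by how much? I take the levels one by one.

I keep the basis set and change only the functional: going from B3LYP-D3(BJ)/def2-SVP to PBE0-D3(BJ)/def2-SVP//B3LYP-D3(BJ)/def2-SVP, in electronic energy in the gas phase, lowers the barrier, counted from the separated molecules, by 1.6 kcal/mol. Next level, with another basis set as well: going from B3LYP-D3(BJ)/def2-SVP to M06-2X/def2-TZVP//B3LYP-D3(BJ)/def2-SVP, in electronic energy in the gas phase, raises the barrier, counted from the separated molecules, by 5.4 kcal/mol. Then the next one: going from B3LYP-D3(BJ)/def2-SVP to ωB97X-D/def2-TZVP//B3LYP-D3(BJ)/def2-SVP, in electronic energy in the gas phase, raises the barrier, counted from the separated molecules, by 6.7 kcal/mol. And the fourth: going from B3LYP-D3(BJ)/def2-SVP to ωB97M-V/def2-TZVP//B3LYP-D3(BJ)/def2-SVP, in electronic energy in the gas phase, raises the barrier, counted from the separated molecules, by 6.1 kcal/mol.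

Those are the shifts. Now the barriers themselves, in the same order. At the geometry's own level the calculation finds a barrier of 15.9 kcal/mol in electronic energy above the separated molecules at B3LYP-D3(BJ)/def2-SVP in the gas phase. The single point that keeps the basis set yields a barrier of 14.2 kcal/mol in electronic energy above the separated molecules at PBE0-D3(BJ)/def2-SVP//B3LYP-D3(BJ)/def2-SVP in the gas phase. After it I write down a barrier of 21.3 kcal/mol in electronic energy above the separated molecules at M06-2X/def2-TZVP//B3LYP-D3(BJ)/def2-SVP in the gas phase. Then comes a barrier of 22.6 kcal/mol in electronic energy above the separated molecules at ωB97X-D/def2-TZVP//B3LYP-D3(BJ)/def2-SVP in the gas phase. The list of barriers closes with a barrier of 22.0 kcal/mol in electronic energy above the separated molecules at ωB97M-V/def2-TZVP//B3LYP-D3(BJ)/def2-SVP in the gas phase.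

How does the product side stand against the separate starting molecules? Same order again. The optimisation level has a reaction energy in electronic energy between the separate, relaxed molecules of the two sides at B3LYP-D3(BJ)/def2-SVP in the gas phase that comes to -44.6 kcal/mol. The next entry is a reaction energy in electronic energy between the separate, relaxed molecules of the two sides at PBE0-D3(BJ)/def2-SVP//B3LYP-D3(BJ)/def2-SVP in the gas phase that comes to -54.7 kcal/mol. Computed next is a reaction energy in electronic energy between the separate, relaxed molecules of the two sides at M06-2X/def2-TZVP//B3LYP-D3(BJ)/def2-SVP in the gas phase that comes to -44.9 kcal/mol. I note a reaction energy in electronic energy between the separate, relaxed molecules of the two sides at ωB97X-D/def2-TZVP//B3LYP-D3(BJ)/def2-SVP in the gas phase that comes to -46.4 kcal/mol. The remaining single point comes with a reaction energy in electronic energy between the separate, relaxed molecules of the two sides at ωB97M-V/def2-TZVP//B3LYP-D3(BJ)/def2-SVP in the gas phase that comes to -46.8 kcal/mol.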